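`C[C:7]1=[C:10](Br)[C@@:4]2(F)[C:2](=O)[O:11][C@@H:9]1[CH:8]=[CH:5]2>>O=[C:2]=[O:11].C[c:7]1[cH:9][cH:8][cH:5][c:4](F)[c:10]1Br`

`C[C:7]1=[C:10](Br)[C@@:4]2(C(F)(F)F)[C:2](=O)[O:11][C@@H:9]1[CH:8]=[CH:5]2>>O=[C:2]=[O:11].C[c:7]1[cH:9][cH:8][cH:5][c:4](C(F)(F)F)[c:10]1Br`

The two reactions drawn here belong to one class: read from left to right, each is a retro-Diels-Alder loss of carbon dioxide from the bicyclic adduct of a 2-pyrone and an alkyne.

The single change between the two structures lies on C4: this carbon bears a fluorine atom in the fluoro member and a trifluoromethyl group in the trifluoromethyl member, and every other atom is drawn alike. Each reactant is a bicyclic lactone with two bridgehead carbons, C4 and C9, joined by three bridges of two atoms each. One bridge is the double bond between C7 and C10, with a methyl group on C7 and bromine on C10. The second is the double bond between C5 and C8, each of these carbons bearing one hydrogen. The third is the lactone unit, in which the carbonyl carbon C2 is bonded to C4 and the ring oxygen O11 to C9, and C9 carries a hydrogen. In both reactions two bonds break, C4-C2 and C9-O11, and no bond forms between separate atoms. O11-C2 rises to a double bond as this bridge leaves with its carbonyl oxygen as carbon dioxide. The carbons C4, C5, C8, C9, C7 and C10 remain as one six-membered ring, the benzene ring of the second product. The varied group is attached directly to C4, an end of the breaking bond C4-C2. On the benzene ring it stands next to the bromine on C10, and the methyl group on C7 stands on the other side of that bromine.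

Two barriers that lie 1.0 kcal/mol or less apart count as too close to call; for either member a barrier is the height above the reactant at its lowest located minimum; every barrier below is computed at B3LYP-D3(BJ)/def2-SVP in the gas phase; both kinds of energy are computed on one set of geometries, optimised at B3LYP-D3(BJ)/def2-SVP, with the harmonic frequencies from there; a free energy here means 298.15 K and an ideal gas at 1 atm for every molecule. The fluoro member's barrier stands at 14.5 kcal/mol and the trifluoromethyl member's at 15.9 kcal/mol in electronic energy: the fluoro member has the lower barrier, by 1.4 kcal/mol. In free energy one finds a barrier of 12.4 kcal/mol for the fluoro member and of 13.4 kcal/mol for the trifluoromethyl member: 1.0 kcal/mol apart, and so too close to call. The change from electronic energy to free energy moves the fluoro member's barrier by -2.1 kcal/mol and the trifluoromethyl member's by -2.5 kcal/mol; the gap between the two, counted as the trifluoromethyl member's barrier less the fluoro member's, changes from +1.4 kcal/mol to +1.0 kcal/mol, by 0.4 kcal/mol. With 329 pairs of 247 reactions of this class counted, barriers move by 1.9 kcal/mol in the median, gaps by 0.2 kcal/mol, each taken without its sign; in eight of ten pairs the gap moves by 0.4 kcal/mol at most; the order that is called in electronic energy, in 129 pairs, stands in free energy in 103, is turned round in none and is too close to call in 26; the class's count takes in this pair too. Turning to a further pair of the class, the gap in free energy is usually found within 0.4 kcal/mol of the gap in electronic energy; the barriers themselves move at least twice as far: 1.9 kcal/mol in the median against 0.2 kcal/mol; how true the harmonic treatment is lies outside these numbers. The gap of this pair moves by 0.4 kcal/mol, which lies within the 0.4 kcal/mol that covers eight cases of ten; the pair's order, called in electronic energy, comes too close to call in free energy.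

How often such an estimate holds was counted on some computed cases of the class; for further cases it may hold less often.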